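What can be read off the drawing before any number is asked for? The reactant `CS[c:7]1ccc[c:3]([O:5][CH2:6][CH:1]=[CH2:4])[cH:10]1` is a benzene ring that carries an allyloxy group on C3 and a methylthio group on C7. Between these two ring carbons sits C10, which bears only a hydrogen. The allyl chain runs from O5 through the methylene C6 and the middle carbon C1 to the terminal methylene C4. In the product `CS[C:7]1=CC=C[C:3](=[O:5])[C@H:10]1[CH2:4][CH:1]=[CH2:6]` the chain hangs on C10 by its other end. So C10-C4 forms and O5-C6 breaks. As drawn, C3-O5 rises to a double bond, C6-C1 rises to a double bond, and C1-C4 drops to a single bond. Six of the labelled atoms, C10, C3, O5, C6, C1 and C4, make up the ring at the transition state, which has the boat shape; C7 stands outside that ring.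

What would one expect from this alone? The forecaster reasoned that the boat shape should cost extra energy over the alternative arrangement. It reasoned that the methylthio group next to C10 would leave the height nearly untouched. The forecaster argued that giving up the ring's cyclic conjugation should make the climb harder still, and from this it guessed its barrier. The forecaster thought that the carbon-oxygen bond was the weaker one and would go first, while the new carbon-carbon bond would stay long because making it disturbs the ring. The forecaster judged that the saddle should lie midway, since the dienone was thought to be only weakly stabilised against the reactant; that premise is mistaken, as the loss of aromaticity leaves the dienone less stable than the ether. It expected one stage, with no intermediate.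

Before any number can be trusted, its conventions have to be known. For the energies, the level is B3LYP-D3(BJ)/def2-SVP in the gas phase and the energies are given in electronic energy, unless something else is named; a barrier is counted from the minimum at the reactant end of the path. For the bonds, by bond order is meant the Wiberg bond order in the IAO basis.

Now walk the path from the ether end. The place to stop is close to the top, and the thing to look at there is the pair of distances across the six-membered ring: 49% into the stretch of the path in which the bonds change, the electronic energy at B3LYP-D3(BJ)/def2-SVP in the gas phase stands at 35.2 kcal/mol above the minimum at the reactant end of the path; C10-C4 is 2.31 Å long (bond order 0.29), O5-C6 is 2.10 Å long (0.33). Where exactly is the summit? In the calculation the transition state lies at 53% of the stretch of the path in which the bonds change. On the position, the blind forecast that the transition state would be central holds: judged by how far the bond changes have come, the transition state is central.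

How do the two bonds stand against each other at that summit? The computed bond orders say that O5-C6 is further along than C10-C4 at the transition state. A sceptic wants this checked over the whole stretch as well. O5-C6 is half changed at 38% of the stretch of the path in which the bonds change, and C10-C4 is half changed at 64% of that stretch. The sequence: the blind forecast that O5-C6 would change before C10-C4 along the path holds: along the path C10-C4 lags behind O5-C6.

Beyond the summit the question is where oxygen and its former methylene partner stand, and what C10 and C4 have made of their contact: 77% into the stretch of the path in which the bonds change, the electronic energy at B3LYP-D3(BJ)/def2-SVP in the gas phase stands at 30.5 kcal/mol above the minimum at the reactant end of the path; C10-C4 is 1.99 Å long (bond order 0.64), O5-C6 is 2.36 Å long (0.10). Does the path pause anywhere between the two ends? The blind forecast that the path would run in one stage holds: the path has a single stage.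

What remains is the height. The path's own top gives a barrier in electronic energy above the minimum at the reactant end of the path at B3LYP-D3(BJ)/def2-SVP in the gas phase that comes to 35.3 kcal/mol. How firmly does that figure stand once the energy is taken again on the same geometries? The second evaluation yields a barrier in electronic energy above the minimum at the reactant end of the path at ωB97M-V/def2-TZVP//B3LYP-D3(BJ)/def2-SVP in the gas phase that comes to 42.3 kcal/mol. As to the height, the blind forecast of 37.0 kcal/mol for the barrier in electronic energy above the minimum at the reactant end of the path at B3LYP-D3(BJ)/def2-SVP in the gas phase lies 1.7 kcal/mol over the calculated value and counts as a hit.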